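Notes to self. Start at the reactant end of the path, every bond still as drawn on the left: `COC(OC)/[CH:6]=[CH:4]/[O:8][CH2:5]/[CH:7]=[CH:3]/C>>COC(OC)[C@H:6]([C@H:3](C)[CH:7]=[CH2:5])[CH:4]=[O:8]`. As drawn, from left to right, this step is a Claisen-type [3,3]-sigmatropic rearrangement of an allyl vinyl or allyl aryl ether, sulfide or amine.

Walk along the reactant atom by atom. A dimethoxymethyl group, a single carbon carrying two methoxy groups and one hydrogen, hangs on C6. C6 also carries one hydrogen and is double-bonded to C4, and that double bond is drawn trans. C4 carries one hydrogen and the ether oxygen O8. On its other side O8 holds C5, a methylene carbon. C5 is joined to C7, and C7 is double-bonded to C3, again drawn trans. C3 carries one hydrogen and a methyl group. The reacting atoms therefore run C6, C4, O8, C5, C7, C3 along an open chain, and neither molecule has a ring as drawn. The groups sit on the two ends of that stretch: the dimethoxymethyl group on C6, the methyl group on C3. C4, C5 and C7 carry hydrogens and nothing else beyond their chain neighbours. The two methoxy oxygens stand one carbon away from C6.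

Now the bonds. C6-C3 forms, joining the two ends of the stretch. O8-C5 breaks, cutting the chain at the ether oxygen. Four more bonds change order in the same step. C4-O8 rises to a double bond. C5-C7 rises to a double bond. C6-C4 drops to a single bond. C7-C3 drops to a single bond. At the saddle point the six reacting atoms form a ring of six atoms, a boat.

Read the product off from there. C4 is now an aldehyde carbon, with O8 as its carbonyl oxygen. C7 and C5 make a terminal vinyl group, with C5 as its methylene end. C6 holds the aldehyde carbon, the dimethoxymethyl group, C3 and one hydrogen. C3 holds the methyl group, the vinyl group, C6 and one hydrogen. Both C6 and C3 are drawn as stereocentres, side by side in the open-chain product. The dimethoxymethyl and methyl groups stay on the carbons they started on.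

A bond's progress is the share made of its change in Wiberg bond order from end to end of the path; the energies, electronic, in the gas phase, at B3LYP-D3(BJ)/def2-SVP, count from the minimum at the reactant end of the path. This step's barrier is 28.4 kcal/mol and its reaction energy -13.6 kcal/mol. At the saddle point C6-C3 measures 2.45 Å (bond order 0.27) and O8-C5 measures 2.04 Å (bond order 0.33). The 2,117 steps of its class, computed alike, have a median of 44% for how far the two forming and breaking bonds have come at the saddle point, and eight of ten lie between 37% and 54%; here it is 47% on the mean: this step lies inside that span. Of these steps the half with a reaction energy of -16.3 kcal/mol or under has its saddle points at a median of 41%, the other half at 46%: in this class the bonds have come less far at the saddle points of the more downhill steps; this step is of the less downhill half. Its class beside two others computed alike, in the order of their median reaction energies; each gives that median and the median of how far the bonds have come at the saddle points: a 1,3-dipolar cycloaddition of a nitrile imine to an alkyne, 149 steps: -107.9 kcal/mol, 15%; this step's class, 2,117 steps: -16.3 kcal/mol, 44%; a [1,5]-sigmatropic shift of a silyl group around a cyclopentadiene ring, 152 steps: +1.4 kcal/mol, 51%. Eight of ten or more of the steps of this step's class keep within 10 points of its median; allow for as much on a next step of the class; less far the more downhill that next step is.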